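The question: in the step `C[Si](C)(C)C[S@:8]([CH2:3][CH:5]=[CH2:7])=[O:2]>>C[Si](C)(C)C[S:8][O:2][CH2:7][CH:5]=[CH2:3]`, how far along its path does the saddle point lie, how does that go with the reaction energy, and does this step go with its class?

The bond to be made is C7-O2, and the bond to be broken is C3-S8. Three further bonds change between the drawn ends: C5-C3 rises to a double bond, C7-C5 drops to a single bond and S8-O2 drops to a single bond. As drawn, from left to right, this step is a [2,3]-sigmatropic rearrangement of an allylic sulfoxide or selenoxide (the Mislow-Evans type).

The reactant is an allylic sulfoxide. Its sulfur, S8, is drawn with a defined configuration and carries three groups: the oxygen O2, drawn with a double bond; the allyl group, attached through C3; and a trimethylsilylmethyl group, attached through its methylene carbon. The allyl chain runs from C3, a methylene carbon bonded to S8, through C5, a carbon with one hydrogen, to C7, a terminal methylene carbon joined to C5 by the drawn double bond.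

The product is a sulfenate ester in which O2 stands between S8 and C7. Its allyl group is attached through the other end of the chain: C7 is now the methylene carbon bonded to oxygen, and C3 is the terminal methylene carbon of the double bond to C5. Sulfur keeps the trimethylsilylmethyl group and has two neighbours in the product, so S8 is a stereocentre in the reactant and none in the product.

The reacting atoms are S8, O2, C7, C5 and C3, and at the saddle point they form a ring of five atoms. The three carbons of the chain bear hydrogen and no substituent, and O2 in the reactant is bonded to S8 alone. The one substituent at the reacting atoms is the trimethylsilylmethyl group on S8. Its methylene carbon stands directly on S8, and its silicon, which bears three methyl groups, stands next to that methylene carbon, one atom away from S8. The bonds of this group stay as drawn on both sides of the step.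

Energies are electronic, at B3LYP-D3(BJ)/def2-SVP in the gas phase, counted from the minimum at the reactant end of the path; how far a bond has come means the share made of its change in Wiberg bond order between the path's two ends. The step has a barrier of 14.0 kcal/mol and a reaction energy of -7.8 kcal/mol. The saddle point has C7-O2 at 2.08 Å (bond order 0.35) and C3-S8 at 2.48 Å (bond order 0.36). At the saddle point the two forming and breaking bonds have come 46% of their way on the mean; its class, 96 steps computed alike, has a median of 45%, with eight of ten from 39% to 49%: this step lies inside that span. Up to a reaction energy of -10.2 kcal/mol, their median, these steps make up the more downhill half, with saddle points at a median of 43%; the other half at 47%: in this class the bonds have come less far at the saddle points of the more downhill steps; this step is of the less downhill half. Taken class by class, 154 classes computed alike: the classes' saddle points lie at a median of 26% in the third with the most downhill median reaction energies (-108.0 kcal/mol to -35.0 kcal/mol), 39% in the middle third, 51% in the third at the uphill end (-10.0 kcal/mol to +38.3 kcal/mol); this step's class, at -10.2 kcal/mol, belongs to the middle third; for related steps textbooks know this direction, the more downhill the earlier the saddle point, as the Hammond postulate. Within 6 points of the median of this step's class: there lie eight of ten or more of its steps, and so much a next step of the class has to allow for; less far the more downhill that next step is. Oxidised sulfur needs a larger basis than def2-SVP. With the geometries unchanged, a better level, ωB97M-V/def2-TZVP, gives this step a barrier of 26.4 kcal/mol and a reaction energy of +1.5 kcal/mol. At ωB97M-V/def2-TZVP the median reaction energy for this step's class would be about -1 kcal/mol in place of -10.2 kcal/mol. In solution an allylic sulfoxide is as a rule more stable than its sulfenate, so that rearrangement usually runs slightly uphill.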